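`CC(C)(C)[C:5]1=[CH:3][CH2:2][S:1](=O)(=O)[CH2:8][CH:9]=[CH:10]1>>CC(C)(C)/[C:5]([CH:3]=[CH2:2])=[CH:10]/[CH:9]=[CH2:8].O=[S:1]=O`

`N#Cc1cccc([C:5]2=[CH:3][CH2:2][S:1](=O)(=O)[CH2:8][CH:9]=[CH:10]2)c1>>N#Cc1cccc(/[C:5]([CH:3]=[CH2:2])=[CH:10]/[CH:9]=[CH2:8])c1.O=[S:1]=O`

Taken from left to right as drawn, the one reaction is a cheletropic loss of sulfur dioxide from a 2,7-dihydrothiepine 1,1-dioxide to a hexa-1,3,5-triene whose middle double bond is cis along the chain and so is the other.

One group separates the two structures: the tert-butyl member has a tert-butyl group on C5, and the 3-cyanophenyl member has a 3-cyanophenyl group on C5. The tert-butyl group is joined through its central carbon, which bears three methyl groups. The 3-cyanophenyl group is joined through a carbon of a phenyl ring, and its cyano group stands meta to that link.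

The left-hand side of each reaction holds one molecule, a seven-membered ring of S1, C2, C3, C5, C10, C9 and C8, with two oxygens on S1. The right-hand side holds two molecules: sulfur dioxide, made up of S1 and those two oxygens, and an open chain of six carbons in the order C2, C3, C5, C10, C9, C8, with C2 and C8 as its methylene ends.

The same bonds change in both members. C2-S1 and C8-S1 break. C2-C3, C5-C10 and C9-C8 each rise to a double bond. C3-C5 and C10-C9 each drop to a single bond.

On both sides of each reaction the changed group sits directly on C5, an atom whose bonds change: C3-C5 and C5-C10 meet there. C5 bears neither of the breaking bonds: C3 stands between C5 and C2, while C10 and C9 stand between C5 and C8.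

The structures of reactants and products were optimised once, in the gas phase, and both media use them; reaction energies are ranked with their signs, the more negative being the lower, and not ranked at 1.0 kcal/mol or less apart; what is compared throughout is the electronic reaction energy at B3LYP-D3(BJ)/def2-SVP; one definition serves both members: right-hand side less left-hand side, taken between the separate, relaxed molecules of the two sides.

The tert-butyl member has a reaction energy of 16.5 kcal/mol in the gas phase, the 3-cyanophenyl member one of 13.1 kcal/mol, so that the 3-cyanophenyl member lies 3.4 kcal/mol lower.

In a conductor-like polarizable continuum model of toluene the tert-butyl member shows a reaction energy of 18.3 kcal/mol, the 3-cyanophenyl member one of 14.9 kcal/mol: a difference of 3.4 kcal/mol, and the 3-cyanophenyl member lies lower.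

Subtracting the tert-butyl member's reaction energy from the 3-cyanophenyl member's gives the energy of a formal exchange: the 3-cyanophenyl member's reaction forwards, the tert-butyl member's backwards.

The tert-butyl member's reaction energy shifts by +1.8 kcal/mol between the gas phase and the conductor-like model of toluene; the 3-cyanophenyl member's shifts by +1.8 kcal/mol: the difference stays at -3.4 kcal/mol, the same to the tenth.

The count for this class covers 128 pairs built from 92 reactions: signs aside, the median is 1.6 kcal/mol for a reaction energy's shift and 0.2 kcal/mol for a difference's change, and 0.4 kcal/mol bounds the change in eight pairs out of ten; a lower member is named in the gas phase in 82 pairs; in the conductor-like model of toluene that member stays lower in 75, gives way in none, and the call is too close in 7; this pair was itself counted.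

Given a further pair from this class, take the difference in the conductor-like model of toluene to be its value in the gas phase: within 0.4 kcal/mol of that value eight times out of ten; the ranking is kept in 75 of 82 ranked pairs; single reaction energies are shifted at least twice as much, 1.6 kcal/mol against 0.2 kcal/mol in the median; whether the continuum model is right in itself, these counts do not say.

In this pair the difference is the same to the tenth at both settings, within the rule's 0.4 kcal/mol; in the gas phase as in the conductor-like model of toluene, the lower reaction energy belongs to the 3-cyanophenyl member.

How often such an estimate holds was counted on some computed cases of the class; for further cases it may hold less often.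

B3LYP-D3(BJ)/def2-SVP puts the gas-phase reaction energies too low: on the same geometries ωB97M-V/def2-TZVP gives +23.9 kcal/mol for the tert-butyl member and +21.0 kcal/mol for the 3-cyanophenyl member.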